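Read the drawing first, and trust nothing it does not show. `CC(=O)/[CH:3]=[N+:5](/C)[O-:2].CO/[CH:9]=[CH:8]/C>>CO[C@@H:9]1[O:2][N:5](C)[C@H:3](C(C)=O)[C@H:8]1C` On the left, C3 carries a hydrogen and an acetyl group and stands doubly bonded to N5. N5 bears a methyl group and a formal positive charge, and O2, bonded to N5, bears a formal negative charge. In the other partner, `C/[CH:8]=[CH:9]/OC`, C9 carries a methoxy group and a hydrogen, C8 carries a methyl group and a hydrogen, and C8 and C9 are doubly bonded.

The step drawn here, read from left to right, is a 1,3-dipolar cycloaddition of a nitrone to an alkene.

The labels say which atom goes where: C3-C8 forms and O2-C9 forms, so two new bonds join the partners. The carbon with the methoxy group ends up on oxygen, and the carbon with the methyl group ends up on the carbon with the acetyl group. C3-N5 drops to a single bond, and so does C8-C9. The product as drawn holds a five-membered ring, and its nitrogen and oxygen carry no formal charge. The acetyl, methoxy and methyl groups pass through the drawing untouched.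

That much is bookkeeping. How high the climb stands and where its summit lies, the drawing leaves open. Any value needs its terms stated. What follows is electronic energy at B3LYP-D3(BJ)/def2-SVP in the gas phase, with each barrier counted from the complex of the two partners, wherever nothing else is named. By bond order is meant the Wiberg bond order in the IAO basis.

How far apart do C3 and C8 stand on the climb, and O2 and C9? In the calculation, at 25% of the stretch of the path in which the bonds change, the electronic energy at B3LYP-D3(BJ)/def2-SVP in the gas phase is 12.2 kcal/mol above the complex of the two partners, with C3-C8 at 2.37 Å (bond order 0.19), O2-C9 at 2.32 Å (0.16).

Where does the transition state lie? In the computed profile, the transition state lies at 43% of the stretch of the path in which the bonds change.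

And how high is it? The calculation gives a barrier of 15.2 kcal/mol at B3LYP-D3(BJ)/def2-SVP in the gas phase, in electronic energy, above the complex of the two partners. Right beside it stands a barrier of 17.6 kcal/mol at ωB97M-V/def2-TZVP//B3LYP-D3(BJ)/def2-SVP in the gas phase, in electronic energy, above the complex of the two partners.

The optimised structure of the transition state is endo, with methyl as the reference group on the alkene, and s-trans at the carbonyl group on C3, and the reacting atoms form a ring of five atoms there.

Is this transition state early or late? Early or late is judged here by the bond orders: on average the two forming bonds have come 37% of their way at the transition state (early under 40%, late over 60%), which makes it early; the place on the way, in per cent of the stretch, is a second measure. The path has a single stage.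

Now look again at C3-C8 and O2-C9: what lengths and bond orders do they show beyond the transition state? On the computed path, at 73% of the stretch of the path in which the bonds change, the electronic energy at B3LYP-D3(BJ)/def2-SVP in the gas phase is 1.1 kcal/mol above the complex of the two partners, with C3-C8 at 1.73 Å (bond order 0.82), O2-C9 at 1.85 Å (0.63).

The path goes on beyond the point at 73% of that stretch: the energy there is still 25.0 kcal/mol above the minimum at the product end of the path. The step comes out with a reaction energy of -23.9 kcal/mol at B3LYP-D3(BJ)/def2-SVP in the gas phase, in electronic energy, between the minima at the two ends of the path.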